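`Fc1ccc([C@H:3]2[CH:5]=[CH:7][S:1]2)cc1>>Fc1ccc(/[CH:3]=[CH:5]/[CH:7]=[S:1])cc1`

`N#Cc1cccc([C@H:3]2[CH:5]=[CH:7][S:1]2)c1>>N#Cc1cccc(/[CH:3]=[CH:5]/[CH:7]=[S:1])c1`

Taken from left to right as drawn, each of the two reactions is a four-electron ring opening of a 2H-thiete.

The 4-fluorophenyl member and the 3-cyanophenyl member have the same four-membered ring on the left-hand side, built from one sulfur and three carbons. In that ring S1 is bonded to C3 and to C7, and C5 stands between C3 and C7. On the right-hand side of each reaction the ring is gone, and an open chain stands in its place: C3, C5, C7 and S1 in a row, with sulfur at the chain end. The changes are the same in both reactions. The S1-C3 bond breaks. C7-C5 drops from a double bond to a single bond. C5-C3 rises to a double bond, and S1-C7 rises to a double bond. The one group that differs is the aryl group on C3: 4-fluorophenyl in the 4-fluorophenyl member, 3-cyanophenyl in the 3-cyanophenyl member. On both sides of each reaction this group is bonded directly to C3, an atom whose bonds change. The fluorine and the cyano group themselves stand further off, out on the benzene ring.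

Reactants and products keep the structures optimised at B3LYP-D3(BJ)/def2-SVP, where their harmonic frequencies are computed as well; a reaction energy is, for both members, the difference between the reactant and the product, each at its lowest located minimum, left-hand side subtracted from right-hand side; what is compared throughout is the reaction energy at B3LYP-D3(BJ)/def2-SVP in the gas phase; lower means more negative or less positive, and a lower member is named only where the two differ by more than 1.0 kcal/mol; a molecule's zero-point-corrected energy takes in, beside the electronic energy, the energy that its harmonic vibrations keep at absolute zero.

Taken in electronic energy, the reaction energy is -14.7 kcal/mol in the 4-fluorophenyl member's case and -13.4 kcal/mol in the 3-cyanophenyl member's; the difference comes to 1.3 kcal/mol, and the lower value belongs to the 4-fluorophenyl member.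

The 4-fluorophenyl member's reaction energy in the zero-point-corrected energy amounts to -14.6 kcal/mol, the 3-cyanophenyl member's to -13.4 kcal/mol; the 4-fluorophenyl member's reaction energy is the lower of the two, by 1.2 kcal/mol.

The difference, the 3-cyanophenyl member's reaction energy less the 4-fluorophenyl member's, is itself a reaction energy: that of a formal exchange, the 3-cyanophenyl member's reaction run forwards and the 4-fluorophenyl member's run backwards.

The step from electronic energy to the zero-point-corrected energy changes the reaction energy of the 4-fluorophenyl member by +0.1 kcal/mol and that of the 3-cyanophenyl member by 0.0 kcal/mol: the difference goes from +1.3 kcal/mol to +1.2 kcal/mol, a change of 0.1 kcal/mol.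

In this class, where 87 pairs of 82 reactions are counted, a pair's difference changes by a median of 0.1 kcal/mol, against 0.1 kcal/mol for a reaction energy alone, both as sizes; in eight pairs out of ten the change is 0.3 kcal/mol or less; a lower member can be named in electronic energy in 64 pairs: in the zero-point-corrected energy the same member is lower in 64, the other in none, and the call is too close in none; this pair is one of the pairs counted for the class.

If a pair is a new one of this class, estimate the difference in the zero-point-corrected energy by the one in electronic energy; eight times out of ten the two lie within 0.3 kcal/mol; the lower member stays the lower in 64 of 64 pairs that can be ranked; here the difference is no steadier than a single reaction energy, whose median shift is 0.1 kcal/mol against 0.1 kcal/mol; the 0.3 kcal/mol reflects how the differences scatter, not how accurate the harmonic treatment is.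

In this pair the difference changes by 0.1 kcal/mol, within the rule's 0.3 kcal/mol; the ranking is the same both times: the 4-fluorophenyl member lies lower in electronic energy and in the zero-point-corrected energy.

How often such an estimate holds was counted on some computed cases of the class; for further cases it may hold less often.

The electronic reaction energies are better taken from ωB97M-V/def2-TZVP, which on the same geometries gives -7.1 kcal/mol for the 4-fluorophenyl member and -5.9 kcal/mol for the 3-cyanophenyl member.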